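The step is drawn as `C[Si](C)(C)[C@H:8]1[C:3](=O)[CH:6]=[C:5]1C(F)(F)F>>C[Si](C)(C)/[CH:8]=[C:5](/C(F)(F)F)[CH:6]=[C:3]=O`. C8, the one saturated ring atom and a stereocentre as drawn, bears a trimethylsilyl group and a hydrogen. Its two ring neighbours are C3, the carbonyl carbon, and C5, which bears a trifluoromethyl group. C6 carries a hydrogen and completes the four-membered ring, linking C3 by a single bond and C5 by the ring's double bond. The silicon therefore stands on one end of the bond that breaks, and the carbonyl group forms the other end.

The step drawn here, read from left to right, is an electrocyclic ring opening of a cyclobutenone to a vinylketene.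

The ring bond C3-C8 breaks. C6-C5 drops to a single bond, C3-C6 rises to a double bond and C5-C8 rises to a double bond. The new molecule `C[Si](C)(C)/[CH:8]=[C:5](\[CH:6]=[C:3]=O)C(F)(F)F` is an open chain with a ketene end, where C3 now bears two double bonds, one to oxygen and one to C6. At its other end, C8 now bears the silicon and a hydrogen on a carbon-carbon double bond.

Gas phase, electronic energies, barriers from the minimum at the reactant end of the path; the geometries come from B3LYP-D3(BJ)/def2-SVP. Between B3LYP/def2-SVP and B3LYP-D3(BJ)/def2-SVP this step's barrier moves by -0.8 kcal/mol: from 23.6 kcal/mol to 22.8 kcal/mol. Eight of ten of the 96 steps of its class computed alike show a move between -1.0 kcal/mol and -0.3 kcal/mol, with a median of -0.6 kcal/mol: this step lies inside that span. For a next step of this class computed alike, add the class's median to its barrier at B3LYP/def2-SVP and allow 0.4 kcal/mol either way for the barrier at B3LYP-D3(BJ)/def2-SVP: it held in eight of ten or more of these steps. Taken as it is, this step's barrier at B3LYP/def2-SVP misses the one at B3LYP-D3(BJ)/def2-SVP by 0.8 kcal/mol; with the median added it reads 23.0 kcal/mol and misses by 0.2 kcal/mol: within the allowance. This step is not among the 96 steps counted.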